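Bonds to make and break in `CNC(=O)/[CH:8]=[CH:1]\[O:9][CH2:3][CH:6]=[CH2:4]>>CNC(=O)[C@@H:8]([CH2:4][CH:6]=[CH2:3])[CH:1]=[O:9]`: C8-C4 has to form and O9-C3 has to break. Everything else on my list is a change of bond order along the same chain of atoms. Walk that chain through the reactant: C4 is the methylene end of the allyl group and is double-bonded to C6, C6 is single-bonded to C3, C3 is joined to O9, O9 is joined to C1, and C1 is double-bonded to C8. So there are six atoms in a row, a double bond at each end of the row, and O9-C3 in the middle of it. C8 and C4 are the two ends, and the new bond joins them. C8 also carries the methylamide group, drawn cis to O9 across the double bond to C1. That group takes no part in the bond changes, and no hydrogen moves.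

Valence settles the other four bonds. In the product, C1 and O9 make up an aldehyde group on C8, and C6 and C3 share the double bond of a new allyl group. Note the swap: C3, the carbon that held oxygen, is now the free methylene end, and C4 is the carbon attached to C8. C8 bears hydrogen, the aldehyde group, the amide group and the allyl group, four different groups, so it is a stereocentre, drawn as one configuration. Reactant and product are isomers, and both are open chains. This is a Claisen rearrangement.

At the optimised saddle point the reacting atoms form a ring of six atoms: a chair, with the amide carbonyl group s-trans to the reacting C8-C1 double bond. How high is this saddle point?

No structure was relaxed in a solvent: each number there rests on single points at the gas-phase geometries and is set against the gas phase; energies are electronic, at B3LYP-D3(BJ)/def2-SVP, the barrier counted from the minimum at the reactant end of the path; 0.5 kcal/mol or less counts as about the same.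

For this Claisen step the calculation gives a barrier of 22.8 kcal/mol in the gas phase.

With the conductor-like model, acetonitrile raises the barrier by 0.6 kcal/mol; toluene raises it by 0.3 kcal/mol: the second counts as about the same as in the gas phase.

With SMD, acetonitrile raises the barrier by 0.7 kcal/mol; toluene raises it by 0.2 kcal/mol: the second counts as about the same as in the gas phase.

The conductor-like model and SMD lie within 0.5 kcal/mol of each other in the barrier, for each solvent.

By charge is meant the IAO charge.

The labelled atoms are the six chain atoms C8, C1, O9, C3, C6 and C4, and at them C8-C4 forms, O9-C3 breaks, C1-O9 rises to a double bond, C3-C6 rises to a double bond, C8-C1 drops to a single bond and C6-C4 drops to a single bond.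

The labelled atoms bear 0.15 e more charge, whatever its sign, at the transition state than at the reactant end of the path.

In every 100 steps computed alike whose labelled atoms bear over 0.10 e more charge, signs aside, at the transition state, acetonitrile in the conductor-like model lowers the barrier in 64, raises it in 16 and leaves it about the same in 20: this step belongs to the 16 with the higher barrier; in SMD acetonitrile raises this step's barrier.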